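Start with what sits on the reacting atoms. In the ketene `C=C[CH:2]=[C:3]=O`, C3 carries the cumulated carbonyl oxygen and C2 next to it carries a vinyl group. In the enol ether `[CH2:6]=[CH:7]OCC`, C7 bears the ethoxy group and C6 is the plain methylene end. C2-C7 forms and C3-C6 forms, which closes the four-membered ring of `C=C[C@H]1C(=O)C[C@@H]1OCC`.

The forecaster reasoned that the ethoxy oxygen would push electron density toward C6 and would steady positive charge at C7. It thought that C3 would be the electrophilic carbon, and that negative charge would gather at C2. The vinyl group was expected to spread that charge out and to sharpen the electrophile. The forecaster concluded that the climb should be easier than for a bare ketene with a plain alkene. On the energy balance, the forecaster argued that trading two pi bonds for two sigma bonds and a ketone carbonyl should release a lot of energy, and that this should remain so after paying for the small ring and the lost conjugation.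

A word on conventions: what follows is electronic energy at ωB97M-V/def2-TZVP on geometries from B3LYP-D3(BJ)/def2-SVP in the gas phase wherever nothing else is named, with each barrier counted from the separated molecules. The saddle point then shows a barrier in electronic energy above the separated molecules at ωB97M-V/def2-TZVP//B3LYP-D3(BJ)/def2-SVP in the gas phase that comes to 16.4 kcal/mol. The blind forecast of 14.0 kcal/mol for the barrier in electronic energy above the separated molecules at ωB97M-V/def2-TZVP//B3LYP-D3(BJ)/def2-SVP in the gas phase came out 2.4 kcal/mol too low. As for the balance between the two sides, the blind forecast of -40.0 kcal/mol for the reaction energy in electronic energy between the separate, relaxed molecules of the two sides at ωB97M-V/def2-TZVP//B3LYP-D3(BJ)/def2-SVP in the gas phase came out 17.3 kcal/mol too low.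

That same saddle point can be quoted in other kinds of energy. With vibrations counted in, going from electronic energy to electronic energy with zero-point energy at B3LYP-D3(BJ)/def2-SVP in the gas phase raises the barrier, counted from the separated molecules, by 1.5 kcal/mol. Next, going from electronic energy to enthalpy at B3LYP-D3(BJ)/def2-SVP in the gas phase moves the barrier, counted from the separated molecules, by 1.0 kcal/mol, which counts as about the same. The free energy is another matter: going from electronic energy to free energy (harmonic, 1 atm) at B3LYP-D3(BJ)/def2-SVP in the gas phase raises the barrier, counted from the separated molecules, by 13.3 kcal/mol. In the treatment of low modes after Grimme, each vibration's entropy is placed between that of a harmonic oscillator and that of a free rotor, the softer the vibration the closer to the rotor, while zero-point energy and enthalpy stay harmonic. With it, going from electronic energy to free energy (low modes after Grimme, 1 atm) at B3LYP-D3(BJ)/def2-SVP in the gas phase raises the barrier, counted from the separated molecules, by 14.2 kcal/mol. At the other standard state the calculation gives a barrier in free energy (harmonic, 1 M) above the separated molecules at ωB97M-V/def2-TZVP//B3LYP-D3(BJ)/def2-SVP in the gas phase that comes to 27.8 kcal/mol.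

Now the method, on unchanged geometries: the barrier in electronic energy above the separated molecules in the gas phase, always with the saddle point and the minima on both sides as optimised at B3LYP-D3(BJ)/def2-SVP, comes to 10.0 kcal/mol at B3LYP-D3(BJ)/def2-SVP, 13.4 kcal/mol at B3LYP/6-31G(d), 12.7 kcal/mol at B3LYP-D3(BJ)/def2-TZVP, 13.0 kcal/mol at M06-2X/6-31G(d) and 16.4 kcal/mol at ωB97M-V/def2-TZVP. Last comes the medium. For toluene, going from the gas phase to the SMD (solvation model based on density) continuum model of toluene at B3LYP-D3(BJ)/def2-SVP, in electronic energy, lowers the barrier, counted from the separated molecules, by 3.2 kcal/mol. For acetonitrile, going from the gas phase to the SMD (solvation model based on density) continuum model of acetonitrile at B3LYP-D3(BJ)/def2-SVP, in electronic energy, lowers the barrier, counted from the separated molecules, by 6.1 kcal/mol.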